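`C[S@@:1](=O)[O:9][CH2:4][C:7](Oc1ccccc1)=[CH2:6]`

The ring I look at has five reacting atoms at the saddle point, S1, O9, C4, C7 and C6, and it belongs to this step: `C[S@@:1](=O)[O:9][CH2:4][C:7](Oc1ccccc1)=[CH2:6]>>C[S@:1](=O)([CH2:6][C:7](Oc1ccccc1)=[CH2:4])=[O:9]`. As drawn, from left to right, this step is a [2,3] rearrangement of an allyl sulfinate to an allyl sulfone.

On the left, S1 carries a methyl group, a double-bonded oxygen and O9, and O9 leads to the methylene C4. C4 is joined to C7, which bears the phenoxy group and a double bond to the methylene end C6. On the right, sulfur holds C6 directly and O9 has lost its link to carbon. Reading across, C6-S1 forms and C4-O9 breaks. O9-S1 rises to a double bond, C7-C4 rises to a double bond, and C6-C7 drops to a single bond.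

The saddle point and the minima on both sides were optimised at B3LYP-D3(BJ)/def2-SVP. The levels M06-2X/6-31G(d) and ωB97X-D/6-311+G(d,p) are single points on those geometries. As someone who has to decide whether to trust a barrier, I have three plain questions. How high is the barrier at each level? What reaction energy does each level give? How far apart do the barriers lie?

For the energies, barriers are counted from the reactant at its lowest located minimum; unless something else is named they are given in electronic energy, in the gas phase, at B3LYP-D3(BJ)/def2-SVP. The geometry's own level has a barrier in electronic energy above the reactant at its lowest located minimum at B3LYP-D3(BJ)/def2-SVP in the gas phase that comes to 38.1 kcal/mol. Taking the single points in turn, the calculation arrives at a barrier in electronic energy above the reactant at its lowest located minimum at M06-2X/6-31G(d)//B3LYP-D3(BJ)/def2-SVP in the gas phase that comes to 46.2 kcal/mol. The second single-point level comes out with a barrier in electronic energy above the reactant at its lowest located minimum at ωB97X-D/6-311+G(d,p)//B3LYP-D3(BJ)/def2-SVP in the gas phase that comes to 43.0 kcal/mol.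

Now the two ends of the path, the allyl sulfinate on the left and the allyl sulfone on the right. The geometry's own level puts between them a reaction energy of 1.2 kcal/mol in electronic energy between the reactant and the product, each at its lowest located minimum at B3LYP-D3(BJ)/def2-SVP in the gas phase. The first single-point level has a reaction energy of -1.7 kcal/mol in electronic energy between the reactant and the product, each at its lowest located minimum at M06-2X/6-31G(d)//B3LYP-D3(BJ)/def2-SVP in the gas phase. The second one has a reaction energy of -3.8 kcal/mol in electronic energy between the reactant and the product, each at its lowest located minimum at ωB97X-D/6-311+G(d,p)//B3LYP-D3(BJ)/def2-SVP in the gas phase.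

That leaves the gaps in the barrier, taken in the same order of levels. For the first single-point level, set against B3LYP-D3(BJ)/def2-SVP, M06-2X/6-31G(d)//B3LYP-D3(BJ)/def2-SVP raises the barrier, counted from the reactant at its lowest located minimum, by 8.1 kcal/mol, both in electronic energy in the gas phase. For the second single-point level, set against B3LYP-D3(BJ)/def2-SVP, ωB97X-D/6-311+G(d,p)//B3LYP-D3(BJ)/def2-SVP raises the barrier, counted from the reactant at its lowest located minimum, by 4.9 kcal/mol, both in electronic energy in the gas phase. Outside that comparison, ωB97M-V/def2-TZVP, which benchmarks usually find more accurate, gives this step a barrier of 40.6 kcal/mol and a reaction energy of -13.2 kcal/mol on the same geometries.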